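`c1(F)c([c:9]cc(c1)Nc1cc(oc2c1cccc2)=O)N(C(CN1CCN(CC1)C)=O)C[CH:6]=[CH2:7]`

The bonds to account for are C6-C9 and C7-C6, both labelled in the step as drawn: `c1(F)c([c:9]cc(c1)Nc1cc(oc2c1cccc2)=O)N(C(CN1CCN(CC1)C)=O)C[CH:6]=[CH2:7]>>[c:9]12[C@H:6]([CH2:7])CN(c1c(F)cc(c2)Nc1c2c(oc(=O)c1)cccc2)C(=O)CN1CCN(C)CC1`. The step is a closure of a five-membered ring by an aryl radical on an allyl group. C6-C9 forms between C9, the radical carbon of the aryl ring, and C6, the inner alkene carbon of the allyl group. No drawn bond breaks. C7-C6 falls to a single bond, and C7 becomes the methylene end that carries the radical in the product.

Which groups stand near these atoms? The ring carbon next to C9 bears the amide nitrogen, and that nitrogen carries the allyl group through its methylene carbon, which is bonded to C6. The same nitrogen carries the acyl group with the methylpiperazine ring. A fluorine sits on the other ring neighbour of the nitrogen-bearing carbon, and a secondary amino group stands on the ring, separated from C9 by one ring carbon.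

How long is C6-C9 at the transition state, and how does C7-C6 there compare with the two flanking structures? The calculation places C6-C9 at 2.29 Å at the saddle, beside C7-C6 at 1.35 Å at the transition state. Flanking that picture stand C7-C6 at 1.32 Å at the path's start and C7-C6 at 1.48 Å in the path's last minimum. The ring bond appears as C6-C9 at 1.52 Å at the path's end.

The energies come next. Behind the geometries and energies stands OrbMol v2, a neural network potential. In what follows, barriers count from the minimum at the start of the path, in gas-phase electronic energy. How high is the barrier for this closure? The calculation returns a 3.7 kcal/mol barrier. How much energy separates the two sides of the step? The step comes out with a reaction energy of -32.7 kcal/mol, from one end of the path to the other. A single starting conformer underlies the barrier. The potential approximates ωB97M-V/def2-TZVPD.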